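The bonds that have to be made and broken carry their atom labels in the reaction as drawn: `CS[C:4](=[S:2])[O:3][CH2:1]/[CH:7]=[CH:8]/c1ccco1>>CS[C:4]([S:2][C@@H:8](c1ccco1)[CH:7]=[CH2:1])=[O:3]`. The step drawn here, read from left to right, is a [3,3] rearrangement of an O-allylic thiono compound to the S-allylic thiolo compound, drawn as one step. In the reactant, C4 carries a methylthio group, a double bond to S2 and a single bond to O3. O3 is bonded to the methylene carbon C1, C1 to C7, and C7 by a trans double bond to C8. C8 carries a hydrogen and a furyl group, attached through the furan carbon next to the furan oxygen. The new bond S2-C8 joins the thione sulfur to this furyl-bearing carbon, and O3-C1 breaks at the other end of the three-carbon chain. C4-O3 rises to a double bond and S2-C4 drops to a single bond, giving a carbonyl carbon C4 flanked by two sulfur atoms. C1-C7 rises to a double bond and C7-C8 drops to a single bond, giving a vinyl group on C8. In the product, C8 bears four different groups and is drawn as a single stereocentre: hydrogen, furyl, vinyl and S2. A solvent model enters by single points alone, on the geometries optimised in the gas phase; barriers are heights above the reactant at its lowest located minimum; the level is B3LYP-D3(BJ)/def2-SVP throughout, and the kind of energy is electronic. For this step a barrier of 23.6 kcal/mol in the gas phase stands beside one of 21.6 kcal/mol in a conductor-like polarizable continuum model of toluene; that makes a shift of -2.0 kcal/mol. Across the 367 steps counted in this class, a median shift of -0.9 kcal/mol is found, and a span of -1.3 kcal/mol to -0.3 kcal/mol for eight of ten; this step, itself counted, lies below that span. For a further step that belongs to this class, the estimate of the barrier in the conductor-like model of toluene is the value in the gas phase less 0.9 kcal/mol; that estimate has a margin of 0.6 kcal/mol (so far does the span reach from its median); the margin takes up the spread of the shift: how near a continuum model comes to a real solvent is another matter; with 0.6 kcal/mol of margin on 0.9 kcal/mol, eight cases of ten share the sign of the shift, while its size runs from -1.3 kcal/mol to -0.3 kcal/mol. For the step at hand, 23.6 kcal/mol less 0.9 kcal/mol gives 22.7 kcal/mol, while the conductor-like model of toluene gives 21.6 kcal/mol; the gap, 1.1 kcal/mol, lies outside the margin; without the 0.9 kcal/mol of the rule the gap is 2.0 kcal/mol.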